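Look at the bonds that have to be made and broken in this step: `COC(=O)[C:1](/[CH:6]=[N:7]/C[Si](C)(C)C)=[N+:5]=[N-:4]>>COC(=O)[c:1]1[cH:6][n:7](C[Si](C)(C)C)[n:4][n:5]1`. One new bond has to be made, N7-N4, and when you compare the two sides you find no bond drawn as broken outright. N7-C6 and C1-N5 drop to single bonds, and C6-C1 rises to a double bond. Keep your eye on N5-N4 as well, the link inside the diazo group. The step drawn here, read from left to right, is a ring closure of an alpha-diazoimine to a 1,2,3-triazole.

Now read the left side with me. C1 carries the ester group, and it is bonded to C6 and to N5. N5 is the inner nitrogen of the diazo group, with the formal plus charge, and N4 is the outer one, with the formal minus charge. C6 carries one hydrogen and is double-bonded to N7, and N7 carries the trimethylsilylmethyl group. Notice the open chain: it runs N4, N5, C1, C6, N7, and its two ends are the atoms of the new bond. Turn to the right side. There you have a five-membered ring with three nitrogens and two carbons, and the formal charges are gone. The ester group stays on C1, the hydrogen on C6, and the trimethylsilylmethyl group on N7.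

One convention for all that comes: unless something else is named, an energy here is an electronic energy at B3LYP-D3(BJ)/def2-SVP in the gas phase, and a barrier is counted from the minimum at the reactant end of the path. For the bonds, bond orders are Wiberg bond orders in the IAO basis.

Now watch N7-N4, the bond between the two ends of the chain. At 2% of the stretch of the path in which the bonds change the electronic energy at B3LYP-D3(BJ)/def2-SVP in the gas phase is 5.1 kcal/mol above the minimum at the reactant end of the path, with N7-N4 at 2.65 Å (bond order 0.12). The path runs in two stages through a single transition state, with no minimum between them. Where does the transition state lie? The transition state lies at 33% of the stretch of the path in which the bonds change. Judged by how far the bond changes have come, the transition state is early. Return to N7-N4. At 33% of the stretch of the path in which the bonds change the electronic energy at B3LYP-D3(BJ)/def2-SVP in the gas phase is 6.8 kcal/mol above the minimum at the reactant end of the path, with N7-N4 at 2.28 Å (bond order 0.30). At 33% of that stretch the path is not yet at its end: the energy there lies 25.3 kcal/mol above the minimum at the product end of the path. The step has a -18.5 kcal/mol reaction energy in electronic energy between the minima at the two ends of the path at B3LYP-D3(BJ)/def2-SVP in the gas phase.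

And where does N7-N4 reach the midpoint of its change? N7-N4 reaches half of its change at 64% of the stretch of the path in which the bonds change. And how high is the barrier for this step? The calculation finds a barrier of 6.8 kcal/mol in electronic energy above the minimum at the reactant end of the path at B3LYP-D3(BJ)/def2-SVP in the gas phase. Right beside it stands a barrier of 9.2 kcal/mol in electronic energy above the minimum at the reactant end of the path at ωB97M-V/def2-TZVP//B3LYP-D3(BJ)/def2-SVP in the gas phase.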